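Start with what sits on the reacting atoms in `CC/[CH:1]=[N+:6](/C)[O-:3].C[C:8](C)=[CH:9]C(F)(F)F>>CC[C@H:1]1[N:6](C)[O:3][C@H:9](C(F)(F)F)[C:8]1(C)C`. C1 carries an ethyl group and a hydrogen, and its neighbour N6 carries a methyl group and O3. On the other partner, C8 carries two methyl groups, while C9 carries a hydrogen and the trifluoromethyl group. The bonds C1-C8 and O3-C9 form. The product is a five-membered ring of C1, N6, O3, C9 and C8, and C8 ends up bonded to four carbons.

The step drawn here, read from left to right, is a 1,3-dipolar cycloaddition of a nitrone to an alkene.

The forecaster expected the trifluoromethyl group to draw electrons from the alkene and help the nitrone react. The forecaster thought that bonding C1 to C8 would be costly, since both carbons carry substituents. The forecaster concluded that these costs would largely cancel the help. For the energy of the whole step, the forecaster reasoned that trading two pi bonds for two sigma bonds would release energy. The forecaster argued that losing the trisubstituted alkene would give some of that back. The quaternary C8 beside the ethyl-bearing C1 and the new ring itself should give back more.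

For the numbers that follow, the level is ωB97M-V/def2-TZVP//B3LYP-D3(BJ)/def2-SVP in the gas phase, the energies are given in electronic energy and a barrier is counted from the separated molecules, unless something else is named. The saddle point studied is the endo one, with the reacting atoms in a ring of five atoms. The calculation arrives at a barrier of 20.0 kcal/mol at ωB97M-V/def2-TZVP//B3LYP-D3(BJ)/def2-SVP in the gas phase, in electronic energy, above the separated molecules. On the height of this pass, the blind forecast of 21.0 kcal/mol for the barrier in electronic energy above the separated molecules at ωB97M-V/def2-TZVP//B3LYP-D3(BJ)/def2-SVP in the gas phase proved 1.0 kcal/mol too high, which counts as a hit.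

The same structures can go through other levels. Keeping the structures of the saddle point and of the minima on both sides as B3LYP-D3(BJ)/def2-SVP gave them, the barrier in electronic energy above the separated molecules in the gas phase is 12.9 kcal/mol at B3LYP-D3(BJ)/def2-SVP, 20.7 kcal/mol at B3LYP-D3(BJ)/def2-TZVP, 19.4 kcal/mol at ωB97X-D/6-311+G(d,p) and 20.0 kcal/mol at ωB97M-V/def2-TZVP. Taking the level of the geometries as the start, from B3LYP-D3(BJ)/def2-SVP to B3LYP-D3(BJ)/def2-TZVP//B3LYP-D3(BJ)/def2-SVP the barrier, counted from the separated molecules, rises by 7.8 kcal/mol; both barriers are in electronic energy in the gas phase. The second comparison begins at the same place: from B3LYP-D3(BJ)/def2-SVP to ωB97X-D/6-311+G(d,p)//B3LYP-D3(BJ)/def2-SVP the barrier, counted from the separated molecules, rises by 6.5 kcal/mol; both barriers are in electronic energy in the gas phase.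

The surrounding medium comes last. Going from the gas phase to a conductor-like polarizable continuum model of acetonitrile at B3LYP-D3(BJ)/def2-SVP, in electronic energy, raises the barrier, counted from the separated molecules, by 3.2 kcal/mol, and going from the gas phase to the SMD (solvation model based on density) continuum model of acetonitrile at B3LYP-D3(BJ)/def2-SVP, in electronic energy, raises the barrier, counted from the separated molecules, by 2.9 kcal/mol. Going from the gas phase to a conductor-like polarizable continuum model of toluene at B3LYP-D3(BJ)/def2-SVP, in electronic energy, raises the barrier, counted from the separated molecules, by 1.7 kcal/mol, and going from the gas phase to the SMD (solvation model based on density) continuum model of toluene at B3LYP-D3(BJ)/def2-SVP, in electronic energy, raises the barrier, counted from the separated molecules, by 2.4 kcal/mol.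

Where does the step lead? The path ends with a -20.4 kcal/mol reaction energy at ωB97M-V/def2-TZVP//B3LYP-D3(BJ)/def2-SVP in the gas phase, in electronic energy, between the minima at the two ends of the path. The geometry level gives a -14.4 kcal/mol reaction energy at B3LYP-D3(BJ)/def2-SVP in the gas phase, in electronic energy, between the minima at the two ends of the path. The two sides also show a -27.6 kcal/mol reaction energy at ωB97M-V/def2-TZVP//B3LYP-D3(BJ)/def2-SVP in the gas phase, in electronic energy, between the separate, relaxed molecules of the two sides. The blind forecast of -26.0 kcal/mol for the reaction energy in electronic energy between the separate, relaxed molecules of the two sides at ωB97M-V/def2-TZVP//B3LYP-D3(BJ)/def2-SVP in the gas phase proved 1.6 kcal/mol too high, which counts as a hit.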